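Notes to self on a four-centre fragmentation. What the forecaster could see: the structures, the list of bonds that change, and what was asked. What it lacked was every number of the calculation, so all that comes next in its name is reasoning from drawings alone.

The step is `C[N:8]([O:1]N)[CH2:9][CH:5]=O>>C[N:8]=[CH2:9].N[O:1][CH:5]=O`. The reactant `C[N:8]([CH2:9][CH:5]=O)[O:1]N` has a chain that runs O1, N8, C9, C5, where C5 is the aldehyde carbon and O1 carries an amino group. N8 also carries a methyl group. Between the reactant and the products, C5-O1 forms, C9-C5 breaks and N8-O1 breaks. In the drawn products C9-N8 rises to a double bond. The products are two molecules, `[CH2:9]=[N:8]C` and `N[O:1][CH:5]=O`. At the saddle point the four reacting atoms O1, N8, C9 and C5 make a ring of four.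

Now the forecast. The forecaster reasoned that the nitrogen-oxygen single bond is weak and that the carbonyl group should make C5 ready to accept O1. It thought that the lone pair on N8 would push electron density toward the breaking bonds. The forecaster argued that a four-centre transfer is geometrically and orbitally awkward, so it expected this awkwardness to push the barrier up. It also expected the weak nitrogen-oxygen bond and the nitrogen lone pair to bring that barrier down compared with an all-carbon analogue. On geometry, the forecaster pictured C5-O1 as partly made at the transition state and expected N8-O1 to be stretched there. The forecaster reasoned that bond making and bond breaking would go hand in hand in a moderately exothermic step, so the transition state should be central.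

Bond orders (Wiberg, IAO basis) and IAO charges are ours, at B3LYP-D3(BJ)/def2-SVP on the geometries of the RGD1 data set. The saddle point and the energies are that set's own: electronic energies at B3LYP-D3/TZVP in the gas phase, each side as the set optimised it, each molecule on its own. The set assigned the saddle point to this reaction with a trained classifier, and it reports no path followed from it at a DFT level.

Geometry of the four-membered ring comes next in these notes. The saddle point shows lengths of 1.75 Å for C5-O1 and 1.73 Å for C9-C5 and 2.04 Å for N8-O1 at the transition state. The bond orders belong beside these lengths: the calculation gives a C5-O1 bond order of 0.49, a C9-C5 bond order of 0.66 and an N8-O1 bond order of 0.36. The fourth side of the ring has a C9-N8 bond order of 1.29. On the two breaking bonds: the bond order of N8-O1 at the transition state, 0.36, is smaller than that of C9-C5, 0.66.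

How far has each bond come? As shares of the whole change: N8-O1 has made 62% of its change in bond order at the transition state, and C5-O1 has made 44% of its change in bond order. For the carbon-carbon bond, C9-C5 has made 32% of its change in bond order. On the nitrogen-oxygen bond against the other two: N8-O1 is further along than C5-O1 at the transition state, and at the transition state, C9-C5 is less advanced than N8-O1. As an average, the three forming and breaking bonds have made 46% of their change in bond order on average at the transition state.

Charges worth keeping for later, on the two atoms of the new bond: the calculation gives C5 with a charge of 0.31 e and O1 with a charge of -0.31 e. The imine side of the ring has C9 with a charge of -0.19 e and N8 with a charge of -0.12 e.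

Then the energies. The calculation gives a barrier above the reactant that comes to 40.8 kcal/mol. For the step as a whole it gives a reaction energy of -24.1 kcal/mol. The way back has a reverse barrier of 64.9 kcal/mol above the separate products.

Verdicts, item by item. On the forming bond: the blind forecast of 1.95 Å for C5-O1 at the transition state is 0.20 Å longer than the calculated value. On the nitrogen-oxygen bond: the forecast of 1.75 Å for N8-O1 is 0.29 Å shorter than the calculated value. On where the saddle point lies: the blind forecast that the transition state would be central holds: the saddle point is central. On the height: the blind forecast of 42.0 kcal/mol for the barrier lies 1.2 kcal/mol over the calculated value and counts as a hit.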